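In `COC(=O)OC[CH2:2][N+:4]#[C-:3]>>COC(=O)OC[CH2:2][C:3]#[N:4]`, the reacting atoms stand at one end of a two-carbon chain whose other end carries the oxygen of a methyl carbonate group. As drawn, from left to right, this step is a rearrangement of an isocyanide to a nitrile. The reactant is a methyl carbonate ester whose ethyl chain ends in an isocyano group. Its methylene carbon C2 carries two hydrogens and one further methylene carbon, and it is bonded to N4. N4 bears a formal positive charge and is triply bonded to the terminal carbon C3, which bears a formal negative charge. The product is a methyl carbonate ester whose ethyl chain ends in a cyano group, with C3 between C2 and N4 and with N4 as the terminal atom. Neither C3 nor N4 bears a formal charge on this side. The new bond C2-C3 forms between the methylene carbon and the carbon of the isocyano group, and C2-N4 breaks. All energies are electronic energies in the gas phase; each reaction energy is taken between the reactant and the product, each at its lowest located minimum; both levels are run on one set of geometries, from B3LYP-D3(BJ)/def2-SVP. This step's reaction energy reads -20.4 kcal/mol at B3LYP-D3(BJ)/def2-SVP and -20.6 kcal/mol at ωB97M-V/def2-TZVP, a shift of -0.2 kcal/mol. Within the class, over 192 counted steps, shifts run from -0.6 kcal/mol to -0.3 kcal/mol in eight cases of ten, with a median of -0.5 kcal/mol; this step, one of those counted, lies over that span. On a further step of the class, take 0.5 kcal/mol off the value at B3LYP-D3(BJ)/def2-SVP, and the result estimates that step's reaction energy at ωB97M-V/def2-TZVP, give or take 0.2 kcal/mol, as far as that span reaches from the median; it is the shift's spread that the margin measures: how near either level comes to the true value is another matter. Worked on this step, -20.4 kcal/mol less 0.5 kcal/mol makes -20.9 kcal/mol, where ωB97M-V/def2-TZVP gives -20.6 kcal/mol, a gap of 0.3 kcal/mol, outside the margin.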